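`C[S@@:3](=[O:4])[C:1](C)(CCC(=O)C(F)(F)F)[CH3:2]`

What barrier and what reaction energy does this step have at each level of theory in hand, and how far do the barriers differ from the level at which the geometry was optimised?

The sulfur S3 carries a methyl group, the oxygen O4 and the carbon C1. C1 carries three further carbon substituents: a methyl group, the methyl carbon C2 with its hydrogen H2, and a chain of two methylene groups that ends in a carbonyl carbon bearing the trifluoromethyl group. As drawn, the reaction is `C[S@@:3](=[O:4])[C:1](C)(CCC(=O)C(F)(F)F)[CH3:2]>>C[S:3][OH:4].C[C:1](CCC(=O)C(F)(F)F)=[CH2:2]`. As drawn, from left to right, this step is a sulfoxide syn elimination. Three drawn bonds change: H2-O4 forms, H2-C2 breaks and C1-S3 breaks. C2-C1 rises to a double bond, S3-O4 drops to a single bond, and S3 leaves with its methyl group and with O4, which now bears the former H2.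

How high is the saddle point between these two sides, and how much does the number differ from level to level? The saddle point and the minima on both sides were optimised at B3LYP-D3(BJ)/def2-SVP; each of the other levels is a single point on those geometries. Here the level is B3LYP-D3(BJ)/def2-SVP in the gas phase, energies are told in electronic energy and a barrier is measured from the reactant at its lowest located minimum, save where something else is named. The step has a barrier that comes to 22.3 kcal/mol above the reactant at its lowest located minimum, in electronic energy at B3LYP-D3(BJ)/def2-SVP in the gas phase. Its two sides are separated by a reaction energy that comes to 13.7 kcal/mol between the separate, relaxed molecules of the two sides, in electronic energy at B3LYP-D3(BJ)/def2-SVP in the gas phase.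

What does a second functional give on the same basis set? The calculation finds a barrier that comes to 24.7 kcal/mol above the reactant at its lowest located minimum, in electronic energy at PBE0-D3(BJ)/def2-SVP//B3LYP-D3(BJ)/def2-SVP in the gas phase. For the two sides there is a reaction energy that comes to 18.0 kcal/mol between the separate, relaxed molecules of the two sides, in electronic energy at PBE0-D3(BJ)/def2-SVP//B3LYP-D3(BJ)/def2-SVP in the gas phase. Set against B3LYP-D3(BJ)/def2-SVP, PBE0-D3(BJ)/def2-SVP//B3LYP-D3(BJ)/def2-SVP raises the barrier, counted from the reactant at its lowest located minimum, by 2.4 kcal/mol; both barriers are in electronic energy in the gas phase.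

Now the basis set changes, while the functional stays that of the geometry. Here the step has a barrier that comes to 28.7 kcal/mol above the reactant at its lowest located minimum, in electronic energy at B3LYP-D3(BJ)/def2-TZVP//B3LYP-D3(BJ)/def2-SVP in the gas phase. Its two sides are separated by a reaction energy that comes to 17.5 kcal/mol between the separate, relaxed molecules of the two sides, in electronic energy at B3LYP-D3(BJ)/def2-TZVP//B3LYP-D3(BJ)/def2-SVP in the gas phase. Set against B3LYP-D3(BJ)/def2-SVP, B3LYP-D3(BJ)/def2-TZVP//B3LYP-D3(BJ)/def2-SVP raises the barrier, counted from the reactant at its lowest located minimum, by 6.4 kcal/mol; both barriers are in electronic energy in the gas phase.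

Two other functionals share that basis set. With the first of them, the step has a barrier that comes to 33.3 kcal/mol above the reactant at its lowest located minimum, in electronic energy at M06-2X/def2-TZVP//B3LYP-D3(BJ)/def2-SVP in the gas phase. The two sides show a reaction energy that comes to 16.3 kcal/mol between the separate, relaxed molecules of the two sides, in electronic energy at M06-2X/def2-TZVP//B3LYP-D3(BJ)/def2-SVP in the gas phase. Set against B3LYP-D3(BJ)/def2-SVP, M06-2X/def2-TZVP//B3LYP-D3(BJ)/def2-SVP raises the barrier, counted from the reactant at its lowest located minimum, by 11.0 kcal/mol; both barriers are in electronic energy in the gas phase. With the second, the step has a barrier that comes to 34.6 kcal/mol above the reactant at its lowest located minimum, in electronic energy at ωB97M-V/def2-TZVP//B3LYP-D3(BJ)/def2-SVP in the gas phase. The two sides show a reaction energy that comes to 18.3 kcal/mol between the separate, relaxed molecules of the two sides, in electronic energy at ωB97M-V/def2-TZVP//B3LYP-D3(BJ)/def2-SVP in the gas phase. Set against B3LYP-D3(BJ)/def2-SVP, ωB97M-V/def2-TZVP//B3LYP-D3(BJ)/def2-SVP raises the barrier, counted from the reactant at its lowest located minimum, by 12.3 kcal/mol; both barriers are in electronic energy in the gas phase.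

Which barrier and which reaction energy come with the remaining level, which has a basis set of its own? The step has a barrier that comes to 30.1 kcal/mol above the reactant at its lowest located minimum, in electronic energy at ωB97X-D/6-311+G(d,p)//B3LYP-D3(BJ)/def2-SVP in the gas phase. Its two sides are separated by a reaction energy that comes to 11.9 kcal/mol between the separate, relaxed molecules of the two sides, in electronic energy at ωB97X-D/6-311+G(d,p)//B3LYP-D3(BJ)/def2-SVP in the gas phase. Set against B3LYP-D3(BJ)/def2-SVP, ωB97X-D/6-311+G(d,p)//B3LYP-D3(BJ)/def2-SVP raises the barrier, counted from the reactant at its lowest located minimum, by 7.8 kcal/mol; both barriers are in electronic energy in the gas phase.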